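The problem as set: two imines meet in `[H]/N=[CH:1]/C(=C)C.[H]/N=[C:3](\C)[NH2:2]>>[H]/N=[CH:3]/C.[H]/N=[C:1](/C(=C)C)[NH2:2]`, and an amino group and a hydrogen change places between two carbons. How high is the barrier, and which of the two bonds to N2, N2-C1 or C3-N2, is further along at the transition state? The saddle point and the energies are the RGD1 data set's: electronic energies at B3LYP-D3/TZVP in the gas phase, each side as the set optimised it, each molecule on its own. The set assigned the saddle point to this reaction with a trained classifier and reports no path followed from it at a DFT level. Bond orders (Wiberg, IAO basis) and IAO charges are ours, at B3LYP-D3(BJ)/def2-SVP on the set's geometries.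

What has to be known at the start is which bonds change. Reading the structures, H1 sits on C1 in `[H]/N=[CH:1]/C(=C)C` and the amino nitrogen N2 sits on C3 in `[H]/N=[C:3](\C)[NH2:2]`. In the products the former H1 is on C3 and N2 is on C1. C3-H1 forms and N2-C1 forms, while C1-H1 breaks and C3-N2 breaks. The four reacting atoms C1, H1, C3 and N2 close a ring of four atoms at the transition state.

What would one say of the height without a computation? The forecaster reasoned that a hydrogen bridging two carbons would have poor overlap while the nitrogen bridges the same pair. It thought that the cramped four-centre arrangement would outweigh any help from the substituents. The forecaster judged the exchange to be close to balanced in energy, so the hydrogen should lie roughly between the two carbons with both distances stretched.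

Now the height itself. The computed climb is a 77.2 kcal/mol barrier above the separate reactants. On that figure, the blind forecast of 52.0 kcal/mol for the barrier lies 25.2 kcal/mol under the calculated value. How do the two sides compare? The calculation finds a 2.8 kcal/mol reaction energy, and the way back has a reverse barrier of 74.4 kcal/mol above the separate products.

Where is the hydrogen? The optimised saddle point has C3-H1 at 1.50 Å at the transition state and C1-H1 at 1.49 Å. The forecast of 1.42 Å for C3-H1 is 0.08 Å shorter than the calculated value and counts as a hit. For the bond that breaks, the forecast of 1.38 Å for C1-H1 is 0.11 Å shorter than the calculated value and counts as a hit.

How far has each bond to nitrogen come? On their shares: N2-C1 has made 65% of its change in bond order, and C3-N2 has made 28% of its change in bond order.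

Answer: a barrier of 77.2 kcal/mol above the separate reactants at B3LYP-D3/TZVP; N2-C1 further along than C3-N2 at the transition state.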